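What has to be known before a barrier means anything? Start with what stands on the page, the reaction `C[O:1][C:7][CH2:2]c1ccccc1F>>C[O:1]/[CH:7]=[CH:2]\c1ccccc1F`. In the reactant, C7 has two neighbours and carries no hydrogen: O1, the oxygen of a methoxy group, and C2. C2 carries two hydrogens, one of them H2, and a benzene ring with fluorine on the ring carbon next to the point of attachment. In the product, C7 holds a hydrogen, and C2 keeps the ring and one hydrogen. The count of hydrogens settles which atom travels: H2 is the one that changes partners. H2-C2 breaks, H2-C7 forms, and C2-C7 rises to a double bond.

The step drawn here, read from left to right, is a 1,2-shift of hydrogen in a singlet carbene.

How high, then, is the pass between these two structures? A careful reader holds that question back until others are answered. Which kind of energy is meant? Counted from which form of the reactant? At which level of theory, and in which medium? And how far does the answer move when one of these choices is changed?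

The convention comes first: what follows is electronic energy at ωB97M-V/def2-TZVP on geometries from B3LYP-D3(BJ)/def2-SVP in the gas phase, with each barrier counted from the reactant at its lowest located minimum, wherever nothing else is named. On that footing, the step has to clear a 24.7 kcal/mol barrier above the reactant at its lowest located minimum, in electronic energy at ωB97M-V/def2-TZVP//B3LYP-D3(BJ)/def2-SVP in the gas phase.

Does that answer belong to one method alone? The test is to hold the structures still and change only the method that prices them. Keeping the structures of the saddle point and of the minima on both sides as B3LYP-D3(BJ)/def2-SVP gave them, the barrier in electronic energy above the reactant at its lowest located minimum in the gas phase is 23.3 kcal/mol at B3LYP-D3(BJ)/def2-SVP, 22.2 kcal/mol at PBE0-D3(BJ)/def2-TZVP, 24.5 kcal/mol at ωB97X-D/6-311+G(d,p), 24.2 kcal/mol at ωB97X-D/def2-TZVP and 24.7 kcal/mol at ωB97M-V/def2-TZVP.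

A sceptic also wants each comparison on its own, set against the level that supplied the geometries. For the opening pair, in electronic energy in the gas phase, the change from B3LYP-D3(BJ)/def2-SVP to PBE0-D3(BJ)/def2-TZVP//B3LYP-D3(BJ)/def2-SVP lowers the barrier, counted from the reactant at its lowest located minimum, by 1.1 kcal/mol. For the next pair, in electronic energy in the gas phase, the change from B3LYP-D3(BJ)/def2-SVP to ωB97X-D/6-311+G(d,p)//B3LYP-D3(BJ)/def2-SVP raises the barrier, counted from the reactant at its lowest located minimum, by 1.2 kcal/mol. For the remaining pair, in electronic energy in the gas phase, the change from B3LYP-D3(BJ)/def2-SVP to ωB97X-D/def2-TZVP//B3LYP-D3(BJ)/def2-SVP moves the barrier, counted from the reactant at its lowest located minimum, by 0.9 kcal/mol: the two values count as about the same.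

One choice is still open: the surroundings of the molecule. Does a continuum placed around it touch the barrier? Four such treatments are at hand, and each deserves its own look. With the opening treatment, the barrier, counted from the reactant at its lowest located minimum, moves by 0.1 kcal/mol on the way from the gas phase into a conductor-like polarizable continuum model of acetonitrile, at B3LYP-D3(BJ)/def2-SVP, in electronic energy: the two values count as about the same. With the second, the barrier, counted from the reactant at its lowest located minimum, moves by 0.3 kcal/mol on the way from the gas phase into the SMD (solvation model based on density) continuum model of acetonitrile, at B3LYP-D3(BJ)/def2-SVP, in electronic energy: the two values count as about the same. With the third, the barrier, counted from the reactant at its lowest located minimum, moves by 0.0 kcal/mol on the way from the gas phase into a conductor-like polarizable continuum model of toluene, at B3LYP-D3(BJ)/def2-SVP, in electronic energy: the two values count as about the same. With the fourth, the barrier, counted from the reactant at its lowest located minimum, moves by 0.3 kcal/mol on the way from the gas phase into the SMD (solvation model based on density) continuum model of toluene, at B3LYP-D3(BJ)/def2-SVP, in electronic energy: the two values count as about the same.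

Last comes the question of where the step leads, down at the far end in `CO/C=C\c1ccccc1F`.

The step has a reaction energy of -45.6 kcal/mol between the minima at the two ends of the path, in electronic energy at ωB97M-V/def2-TZVP//B3LYP-D3(BJ)/def2-SVP in the gas phase. The path shows a reaction energy of -49.7 kcal/mol between the minima at the two ends of the path, in electronic energy at B3LYP-D3(BJ)/def2-SVP in the gas phase.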